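`[H]/N=[C:5](C)/[N+:8]([O-:6])=[N:7]/C`

The forecaster pictured the step as a shift of the amidine carbon C5 from one nitrogen of the azoxy unit to its neighbour. The structures as drawn are the reactant `[H]/N=[C:5](C)/[N+:8]([O-:6])=[N:7]/C` and the product `[H]/N=[C:5](\C)[N:7](C)[N:8]=[O:6]`. In the reactant C5 is bonded to N8, the nitrogen that bears the formal positive charge and the negatively charged oxygen O6, and N8 is drawn with a double bond to N7, which bears a methyl group. In the product C5 is bonded to N7, and N8 is drawn with a double bond to O6. Between the two pictures N7-C5 forms and C5-N8 breaks. C5, N7 and N8 make up a ring of three atoms at the saddle point.

The forecaster reasoned that C5 would be partly attached to both nitrogens at once in this ring. It reasoned that the lone pair of the imino nitrogen could feed electron density toward C5 in the bridged arrangement, which should reduce the cost of that arrangement. The forecaster thought that N7 should be a reasonable receiving atom, and that O6 should help C5 to leave N8. Even so, the forecaster expected a tight ring and a loss of pi bonding to keep the barrier high. The forecaster judged the breaking and the forming bond to be of similar strength and the ring to be symmetric, so it expected a central transition state. Both partial bonds were expected to be stretched, and the forming bond was guessed to be somewhat longer than the breaking one.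

The geometry comes next. At the saddle point the calculation gives 1.86 Å for N7-C5 and 1.74 Å for C5-N8 at the transition state. For what follows, charges are IAO charges and bond orders are Wiberg bond orders in the IAO basis, at B3LYP-D3(BJ)/def2-SVP on the data set's geometries. The calculation gives N7-C5 with a bond order of 0.41 at the transition state and C5-N8 with a bond order of 0.48. The bond to oxygen appears as N8-O6 with a bond order of 1.51. On how far each has come: N7-C5 has made 38% of its change in bond order, and C5-N8 has made 44% of its change in bond order. The charges in the ring are given as C5 with a charge of 0.30 e, N7 with a charge of -0.18 e and N8 with a charge of 0.23 e.

The remaining question is how high the saddle point stands. In this text energies are given in electronic energy at B3LYP-D3/TZVP in the gas phase, unless something else is named, and a barrier is counted from the reactant as the data set optimised it on its own. The energies are the RGD1 data set's own, at B3LYP-D3/TZVP; the set assigned the saddle point to this reaction with a trained classifier and reports no path followed from it at a DFT level; bond orders and charges are ours, at B3LYP-D3(BJ)/def2-SVP on the data set's geometries. For the forward direction the calculation gives a barrier of 40.9 kcal/mol in electronic energy at B3LYP-D3/TZVP in the gas phase (above the reactant as the data set optimised it on its own). Between the two sides it gives a reaction energy of -13.2 kcal/mol in electronic energy at B3LYP-D3/TZVP in the gas phase (between the molecules of the two sides, each as the data set optimised it on its own). For the back reaction it gives a reverse barrier of 54.0 kcal/mol in electronic energy at B3LYP-D3/TZVP in the gas phase (above the product as the data set optimised it on its own).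

The verdicts can now be taken item by item. On one partial bond of the ring: the blind forecast of 1.95 Å for N7-C5 at the transition state came out 0.09 Å too long, which counts as a hit. On the other partial bond: the forecast of 1.85 Å for C5-N8 came out 0.11 Å too long, which counts as a hit. On the position of the saddle point: the blind forecast that the transition state would be central holds: the saddle point is central. On the height: the blind forecast of 36.0 kcal/mol for the barrier in electronic energy at B3LYP-D3/TZVP in the gas phase (above the reactant as the data set optimised it on its own) came out 4.9 kcal/mol too low.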